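`C=C/[CH:8]=[CH:2]\[CH:6]=[CH:7]/[CH2:5]C1CCC1>>C=C[CH2:8]/[CH:2]=[CH:6]\[CH:7]=[CH:5]\C1CCC1`

`C=C/[CH:8]=[CH:2]\[CH:6]=[CH:7]/[CH2:5]COC>>C=C[CH2:8]/[CH:2]=[CH:6]\[CH:7]=[CH:5]\COC`

As drawn, from left to right, either reaction is a [1,5]-sigmatropic hydrogen shift.

The single change between the two structures is the group on C5: the cyclobutyl member carries a cyclobutyl group there, the methoxymethyl member a methoxymethyl group. The cyclobutyl group is a saturated ring of four carbon atoms, attached through one ring carbon; the methoxymethyl group is a methylene carbon attached to an oxygen that bears a methyl group. The rest of each reactant is the same open chain, a conjugated triene: a vinyl group stands on C8, C2-C8 and C7-C6 are double bonds, C6-C2 is the single bond between them, and C7 is attached to the methylene carbon C5, which bears H5. In both members the H5-C5 bond breaks and the H5-C8 bond forms. In the same step, C5-C7 rises to a double bond, C6-C2 rises to a double bond, C7-C6 drops to a single bond and C2-C8 drops to a single bond. The changed group thus stands directly on a reacting atom, C5, which loses a bond to H5. Each product is a conjugated diene, with double bonds C6-C2 and C5-C7, whose end carbon C5 bears the changed group; its other end, C2, is attached to C8, now a methylene carbon that bears the vinyl group.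

Gaps of 1.0 kcal/mol or less are left uncalled; all barriers here are electronic energies from one level, B3LYP-D3(BJ)/def2-SVP; both members' barriers are counted from the reactant at its lowest located minimum; each structure is the one optimised in the gas phase, with the solvent model added by a single-point calculation. The cyclobutyl member comes to a barrier of 39.7 kcal/mol in the gas phase, the methoxymethyl member to one of 38.3 kcal/mol; the methoxymethyl member's is the lower by 1.4 kcal/mol. In a conductor-like polarizable continuum model of toluene the barrier is 40.2 kcal/mol for the cyclobutyl member and 38.9 kcal/mol for the methoxymethyl member, a gap of 1.3 kcal/mol with the methoxymethyl member as the lower. With the change of medium the cyclobutyl member's barrier moves by +0.5 kcal/mol and the methoxymethyl member's by +0.6 kcal/mol; the gap between the two, counted as the methoxymethyl member's barrier less the cyclobutyl member's, changes from -1.4 kcal/mol to -1.3 kcal/mol, by 0.1 kcal/mol. Over 243 counted pairs, made of 139 reactions of this class, a single barrier moves by a median of 0.3 kcal/mol, the gap of a pair by a median of 0.1 kcal/mol, signs left aside; eight of ten gaps stay within 0.2 kcal/mol; 113 of the pairs have a gap that is called in the gas phase: in the conductor-like model of toluene the order is kept in 109 of these, turned round in none and too close to call in 4; this pair is among those counted. As for a further pair of this class, the gap in the conductor-like model of toluene is usually found within 0.2 kcal/mol of the gap in the gas phase; a barrier by itself moves by 0.3 kcal/mol in the median, at least twice as far as a gap (0.1 kcal/mol); what is counted is what the change of medium does to a pair's gap, not the error of the continuum model. For this pair the gap's move is 0.1 kcal/mol: within the 0.2 kcal/mol that covers eight cases of ten; the methoxymethyl member has the lower barrier in the gas phase and in the conductor-like model of toluene alike: the order holds.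

How often such an estimate holds was counted on some computed cases of the class; for further cases it may hold less often.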